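Start with what sits on the atoms that react. In the sulfine `C/[C:5](=[S+:6]\[O-:7])c1cccc([N+](=O)[O-])c1`, carbon C5 carries a methyl group and a phenyl ring, and that ring has a nitro group in the meta position relative to C5. C5 is doubly bonded to sulfur S6, and S6 carries oxygen O7 through a single bond, with a formal plus charge on S6 and a formal minus charge on O7. The other molecule, `[CH:3]#[C:1]C(C)=O`, is a terminal alkyne. Its C3 carries one hydrogen, and its C1 carries an acetyl group, with the carbonyl carbon of that group directly attached to the triple bond. The whole change, with the reacting atoms labelled, is `C/[C:5](c1cccc([N+](=O)[O-])c1)=[S+:6]\[O-:7].CC(=O)[C:1]#[CH:3]>>CC(=O)[C:1]1=[CH:3][C@:5](C)(c2cccc([N+](=O)[O-])c2)[S:6][O:7]1`. As drawn, from left to right, this step is a 1,3-dipolar cycloaddition of a sulfine (a thiocarbonyl oxide) to an alkyne.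

Now go through the bonds. Two bonds form. The new bond C5-C3 joins the sulfine carbon to the alkyne carbon that bears the hydrogen. The new bond O7-C1 joins the sulfine oxygen to the alkyne carbon that bears the acetyl group. As drawn, no bond breaks. C5-S6 drops to a single bond. C3-C1 is a triple bond in the alkyne and a double bond in the product. S6-O7 is drawn as a single bond on both sides, and the formal charges on S6 and O7 are absent from the product.

Reading around the product ring from C1, the path runs through C3, C5, S6 and O7 and back to C1. C1 now holds the acetyl group, O7 and the double bond to C3. C3 holds its hydrogen, C5 and that same double bond. C5 holds the methyl group, the nitrophenyl ring, C3 and S6: four different groups, drawn with one configuration. The methyl group, the nitrophenyl ring and the acetyl group stay where they were, on C5 and C1, and none of their own bonds is among those that change.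

At the saddle point the five reacting atoms form a ring. The calculation follows the path from that saddle point down to both ends. How far have C5-C3 and O7-C1 come when the path crosses it, and where does this step stand among its like?

How far a bond has come means the share that it has made of its change in Wiberg bond order between the path's two ends; energies are electronic, at B3LYP-D3(BJ)/def2-SVP, in the gas phase, counted from the complex of the two partners. 18.9 kcal/mol up to the saddle point, -51.5 kcal/mol from end to end of the path. At the saddle point C5-C3 measures 2.09 Å (bond order 0.40) and O7-C1 measures 2.28 Å (bond order 0.24). The 405 steps of its class, computed alike, have a median of 30% for how far the two forming bonds have come at the saddle point, and eight of ten lie between 28% and 31%; here it is 31% on the mean: this step lies at the upper edge of that span, within a point of its end. Up to a reaction energy of -57.5 kcal/mol, their median, these steps make up the more downhill half, with saddle points at a median of 29%; the other half at 30%: within a point of each other: in this class the two halves do not part; this step is of the less downhill half. Three classes computed alike, in the order of their median reaction energies, each with that median and with the median of how far the bonds have come at its saddle points: this step's own class, 405 steps: -57.5 kcal/mol, 30%; 37 steps of the kind a transfer of two hydrogens from formic acid to an imine, drawn as one step: -17.3 kcal/mol, 50%; 74 steps of the kind a loss of dinitrogen from a 2,5-disubstituted tetrazole to a nitrile imine: +20.4 kcal/mol, 68%. In this step's class the bonds have come within 2 points of the class's median in eight of ten or more of the steps: so much to allow for on a next step of the class. A basis as small as def2-SVP describes oxidised sulfur poorly. On the same geometries the more reliable ωB97M-V/def2-TZVP gives this step a barrier of 25.3 kcal/mol and a reaction energy of -44.8 kcal/mol. At ωB97M-V/def2-TZVP the median reaction energy for this step's class would be about -50 kcal/mol in place of -57.5 kcal/mol.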